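For the step `C=C(COC)/[CH:5]=[CH:4]\[CH:1]=[CH:8]/[CH3:9]>>C=C(COC)[CH2:5]/[CH:4]=[CH:1]\[CH:8]=[CH2:9]`, how much does the barrier change from one level of theory to another?

Let us start with the bonds. H9-C9 breaks and H9-C5 forms. C9 is the methyl end of a chain of five carbons, C5, C4, C1, C8 and C9, and three carbons lie between the atom that gives up the hydrogen and the atom that takes it. C5 also carries a branch: a carbon with a methylene end and a methoxymethyl group. That branch stays as drawn on both sides. The double bonds of the chain shift along it. C4-C5 drops to a single bond, C8-C1 drops to a single bond, C1-C4 rises to a double bond and C9-C8 rises to a double bond. So C9 becomes a methylene end, and C5 is now a carbon with two hydrogens, standing between the new chain and the branch.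

The step drawn here, read from left to right, is a [1,5]-sigmatropic hydrogen shift.

The saddle point of this step and the minima on both sides were optimised at B3LYP-D3(BJ)/def2-SVP in the gas phase. Those geometries stay as they are, and every other level here is a single point on them. That leaves three plain questions. What does each other level do to the barrier? How high is the barrier at each level? And what is the energy between reactant and product at each?

Unless something else is named, barriers are counted from the reactant at its lowest located minimum and given in electronic energy, in the gas phase, at B3LYP-D3(BJ)/def2-SVP.

Three other levels stand beside the geometry's own: B3LYP/6-31G(d), ωB97X-D/6-311+G(d,p) and ωB97X-D/def2-TZVP. We take them in that order, one functional name after the other, then one basis set after the other.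

In electronic energy in the gas phase, the change from B3LYP-D3(BJ)/def2-SVP to B3LYP/6-31G(d)//B3LYP-D3(BJ)/def2-SVP raises the barrier, counted from the reactant at its lowest located minimum, by 3.7 kcal/mol. Turning to the second functional name, in electronic energy in the gas phase, the change from B3LYP-D3(BJ)/def2-SVP to ωB97X-D/6-311+G(d,p)//B3LYP-D3(BJ)/def2-SVP moves the barrier, counted from the reactant at its lowest located minimum, by 1.0 kcal/mol: the two values count as about the same. Keeping that name and taking the other basis set, in electronic energy in the gas phase, the change from B3LYP-D3(BJ)/def2-SVP to ωB97X-D/def2-TZVP//B3LYP-D3(BJ)/def2-SVP raises the barrier, counted from the reactant at its lowest located minimum, by 1.3 kcal/mol.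

Now for the heights themselves, in the same order of levels. Carrying H9 from C9 over to C5 costs a 38.3 kcal/mol barrier above the reactant at its lowest located minimum, in electronic energy at B3LYP-D3(BJ)/def2-SVP in the gas phase. The same saddle point carries a 42.0 kcal/mol barrier above the reactant at its lowest located minimum, in electronic energy at B3LYP/6-31G(d)//B3LYP-D3(BJ)/def2-SVP in the gas phase. The next in the row comes with a 39.3 kcal/mol barrier above the reactant at its lowest located minimum, in electronic energy at ωB97X-D/6-311+G(d,p)//B3LYP-D3(BJ)/def2-SVP in the gas phase. The last of the row comes with a 39.6 kcal/mol barrier above the reactant at its lowest located minimum, in electronic energy at ωB97X-D/def2-TZVP//B3LYP-D3(BJ)/def2-SVP in the gas phase.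

That leaves the two ends of the path, the product set against the reactant. The step comes with a reaction energy of 3.6 kcal/mol between the reactant and the product, each at its lowest located minimum, in electronic energy at B3LYP-D3(BJ)/def2-SVP in the gas phase. Beside it stands a reaction energy of 4.5 kcal/mol between the reactant and the product, each at its lowest located minimum, in electronic energy at B3LYP/6-31G(d)//B3LYP-D3(BJ)/def2-SVP in the gas phase. Then come a reaction energy of 0.8 kcal/mol between the reactant and the product, each at its lowest located minimum, in electronic energy at ωB97X-D/6-311+G(d,p)//B3LYP-D3(BJ)/def2-SVP in the gas phase and a reaction energy of 0.9 kcal/mol between the reactant and the product, each at its lowest located minimum, in electronic energy at ωB97X-D/def2-TZVP//B3LYP-D3(BJ)/def2-SVP in the gas phase.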